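At the reactant end of the path stands `C[O:1][C@:5](C)(N)[C@@H:7](N)[OH:9]`. Two neighbouring carbons, C5 and C7, each bear an amino group and one oxygen. C5 also bears a methyl group, and its oxygen is O1, the oxygen of the methoxy group. C7 bears a hydrogen, and its oxygen is O9, the oxygen of the hydroxy group.

The product is `C[O:1][C@@H:7](N)[C@:5](C)(N)[OH:9]`. Here the two oxygens have changed places: the methoxy group is on C7 and the hydroxy group is on C5. Reading one drawing against the other gives four changes. C5-O1 breaks and C7-O9 breaks. C5-O9 forms and C7-O1 forms. The reacting atoms C5, C7, O1 and O9 form a ring of four atoms at the transition state.

The drawings leave several things open. Do the four bonds change at one time, or one by one? Where on the path does the transition state lie? How high is the barrier?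

Two conventions are needed for what comes next. For the bonds, the charges are IAO charges and the bond orders are of Wiberg's kind, in the IAO basis. For the energies, energies are given in electronic energy at B3LYP-D3(BJ)/def2-SVP in the gas phase, unless something else is named, and a barrier is counted from the minimum at the reactant end of the path.

The methoxy oxygen and its carbon are the place to look at in the opening part of the stretch, with the hydroxy group on C7 beside them for contrast. In the calculation, at 24% of the stretch of the path in which the bonds change the electronic energy at B3LYP-D3(BJ)/def2-SVP in the gas phase is 35.4 kcal/mol above the minimum at the reactant end of the path, with C5-O9 at 2.33 Å (bond order 0.04), C7-O1 at 2.37 Å (0.02), C5-O1 at 2.05 Å (0.47), C7-O9 at 1.41 Å (0.95).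

What is the sequence of the two breaking bonds? On this the computed path is clear: along the path C7-O9 lags behind C5-O1.

Does the same hold against the bond that brings the methoxy oxygen to its new carbon? Here too, along the path C5-O1 changes before C7-O1.

And are there separate stages in all this? According to the computed profile, along the path the bonds change in one stage.

Now to the top of the profile. What there is to look at is the whole ring of four: how much remains between each oxygen and its old carbon, and how much has been built between each oxygen and its new carbon. Where does the top lie? The search for the saddle point shows that the transition state comes at 59% of the stretch of the path in which the bonds change. The optimised structure belongs to that place: at 59% of the stretch of the path in which the bonds change the electronic energy at B3LYP-D3(BJ)/def2-SVP in the gas phase is 69.2 kcal/mol above the minimum at the reactant end of the path, with C5-O9 at 2.09 Å (bond order 0.23), C7-O1 at 1.93 Å (0.37), C5-O1 at 2.32 Å (0.09), C7-O9 at 1.83 Å (0.46).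

What remains is the height of the climb, which is the energy of that point counted from the reactant end. The path itself has a barrier in electronic energy above the minimum at the reactant end of the path at B3LYP-D3(BJ)/def2-SVP in the gas phase that comes to 69.2 kcal/mol. A single-point energy on the same geometries yields a barrier in electronic energy above the minimum at the reactant end of the path at ωB97M-V/def2-TZVP//B3LYP-D3(BJ)/def2-SVP in the gas phase that comes to 72.7 kcal/mol.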